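Which bonds change in this step, how high is its barrier, and what margin belongs on a further reaction of the same class?

Read as drawn, `[BH3-:1][NH3+:9].C/[N:7]=[CH:6]/c1ccccc1Cl>>[BH2:1][NH2:9].C[NH:7][CH2:6]c1ccccc1Cl` has a boron joined to a nitrogen on the left, each bearing three hydrogens, and beside them an imine with a methyl group on its nitrogen and a chlorine-bearing benzene ring on its carbon.

The step drawn here, read from left to right, is a transfer of two hydrogens from an amine borane to an imine.

The amine borane `[BH3-:1][NH3+:9]` has two heavy atoms, B1 and N9, joined by one bond. As drawn, B1 carries a formal negative charge and N9 a formal positive charge. Of the three hydrogens on N9, H9 is the reacting one; of the three on B1, H1 is the reacting one.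

The imine `C/[N:7]=[CH:6]/c1ccccc1Cl` has a double bond between C6 and N7. N7 bears the methyl group. C6 bears one hydrogen and the benzene ring, and the chlorine sits on the ring carbon next to the one joined to C6. No bond to the chlorine, to the ring or to the methyl group stands among those that change.

Two bonds break and two form. H9-N9 breaks and H9-N7 forms. B1-H1 breaks and H1-C6 forms. C6-N7 drops to a single bond.

Two molecules stand on the right. The new one from the imine is the secondary amine `C[NH:7][CH2:6]c1ccccc1Cl`: N7 now bears the former H9 as well as the methyl group and C6, and C6 now bears the former H1 as well as its original hydrogen and the ring. In `[BH2:1][NH2:9]`, B1 and N9 are still joined, each bears two hydrogens, and neither carries a formal charge.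

Counted from the separated molecules; in this class two molecules meet at the saddle point; all at B3LYP-D3(BJ)/def2-SVP in the gas phase, the geometries and harmonic frequencies too. The energy that vibrations keep at absolute zero, the zero-point energy, differs between starting point and saddle point: that difference is added. This reaction's barrier: 5.8 kcal/mol in electronic energy, 4.0 kcal/mol with zero-point energy; the correction is -1.8 kcal/mol. 49 reactions of the class are counted: their median correction is -1.3 kcal/mol, and four of five run from -1.9 kcal/mol to -0.8 kcal/mol. Taking 1.3 kcal/mol off the electronic barrier of each of these reactions gave the one with zero-point energy to within 0.6 kcal/mol in at least four cases in five: the margin to keep. Here: 4.5 kcal/mol with the median correction, 4.0 kcal/mol by the calculation: 0.5 kcal/mol apart, inside the margin. B3LYP-D3(BJ)/def2-SVP puts this step's electronic barrier too low: on the same geometries ωB97M-V/def2-TZVP gives 12.8 kcal/mol.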